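In the drawn reaction `[H]/N=[CH:9]/[O:7]/[N:5]=[CH:2]\O>>[H]/N=[CH:9]/[N+:5]([O-:7])=[CH:2]/O`, C9 carries one hydrogen and a double bond to an imine nitrogen that bears a hydrogen of its own, while C2, the neighbour of N5, carries one hydrogen and a hydroxyl group. A carbon-nitrogen bond forms and a carbon-oxygen bond breaks: this step and the other members of its class, steps that start from one molecule, taken from two public data sets and computed anew, share this pattern of bonds. The class takes in which changing bonds share an atom and leaves out all else in a structure; in size the members go up to 10 non-hydrogen atoms. The reactant is a neutral open chain of six non-hydrogen atoms, with no formal charge on any atom. O7 stands inside this chain, singly bonded to C9 on one side and to N5 on the other. N5 has two neighbours in the drawing, O7 and C2, and it is joined to C2 by a double bond. In this step C9-O7 breaks and C9-N5 forms, and the two bonds share C9. The carbon that bears the imine group thereby changes its partner from O7 to the adjacent N5, one atom along the chain. In the product N5 has three neighbours, C9, O7 and C2, and bears a formal positive charge; O7, now terminal and bonded to N5 alone, bears a formal negative charge. Electronic energies in the gas phase, barriers from the minimum at the reactant end of the path; both levels on geometries from B3LYP-D3(BJ)/def2-SVP. Between M06-2X/def2-TZVP and ωB97M-V/def2-TZVP this step's barrier moves by -0.4 kcal/mol: from 55.1 kcal/mol to 54.7 kcal/mol. Over 120 steps of the class, computed alike, that change has a median of -2.3 kcal/mol; its middle eight tenths run from -3.1 kcal/mol to -0.2 kcal/mol: this step lies inside that span. For a next step computed alike expect the barrier at ωB97M-V/def2-TZVP within 2.1 kcal/mol of its barrier at M06-2X/def2-TZVP plus the class's median: in the class itself that held for eight of ten or more of the steps. Two distances for this step: 0.4 kcal/mol between its barriers at M06-2X/def2-TZVP and at ωB97M-V/def2-TZVP as they stand, 1.9 kcal/mol once the median is added (52.8 kcal/mol): the latter is within the allowance; here the barrier at M06-2X/def2-TZVP taken as it is lies nearer than the sum. This step is one of the 120 steps counted.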